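Let us begin with what is on the board: `C1CC([C:7]([CH:1]=[C:4]=[O:6])=[O:10])C1.[CH2:5]=[O:8]>>C1CC([C:7]2=[CH:1][C:4](=[O:6])[O:8][CH2:5][O:10]2)C1`. The left-hand molecule, `[O:6]=[C:4]=[CH:1][C:7](=[O:10])C1CCC1`, carries a cyclobutyl ring on C7, and C7 also bears the carbonyl oxygen O10. C7 is joined through C1 to the ketene carbon C4, which carries O6. The partner is `[CH2:5]=[O:8]`, with its carbon C5 and its oxygen O8. Two bonds form: O10-C5 and C4-O8. The new ring closes through them, and we arrive at `O=C1C=C(C2CCC2)OCO1`.

Now we make one change. In the second member the partner is `C[CH:5]=[O:8]`, with a methyl group in place of a hydrogen on C5. The group sits directly on C5, an atom that takes up a new bond, and C5 is bonded to O8.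

From the structures, the forecaster reasoned that O8 attacks C4 and that this contact governs the barrier. A methyl group on C5 should donate electron density into the carbonyl and should make O8 a better nucleophile toward C4. The forecaster judged that this help would outweigh what the methyl group costs at C5. The methyl member should have the lower barrier, by a gap that the forecaster put into a figure.

What follows is electronic energy at ωB97M-V/def2-TZVP on geometries from B3LYP-D3(BJ)/def2-SVP in the gas phase wherever nothing else is named, with each barrier counted from the separated molecules. On the direction of the effect, the blind forecast that the methyl member would have the lower barrier does not hold: the barrier in electronic energy above the separated molecules at ωB97M-V/def2-TZVP//B3LYP-D3(BJ)/def2-SVP in the gas phase for the hydrogen member, 2.3 kcal/mol, is lower than that for the methyl member, 4.2 kcal/mol. Concerning its size, the blind forecast of 1.5 kcal/mol for the gap by which the methyl member would lie below the other, both barriers taken in electronic energy above the separated molecules at ωB97M-V/def2-TZVP//B3LYP-D3(BJ)/def2-SVP in the gas phase, came out 3.4 kcal/mol too large. Written as one difference, the barrier in electronic energy above the separated molecules at ωB97M-V/def2-TZVP//B3LYP-D3(BJ)/def2-SVP in the gas phase of the methyl member lies 1.9 kcal/mol above that of the hydrogen member.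

Now we turn to the two transition states. By bond order is meant the Wiberg bond order in the IAO basis, by charge the IAO charge, at B3LYP-D3(BJ)/def2-SVP. The transition state is early in both members.

C5 carries the change. The bond to ask about next is O10-C5, and the bond at the oxygen end of the carbonyl is C4-O8. At the transition state of the hydrogen member, O10-C5 and C4-O8 are about equally far along. Setting the members side by side, the two members are about the same in the share of its change in bond order that O10-C5 has made, the share of its change in bond order that C4-O8 has made, the charge on O10, the charge on C4 and the charge on O8, all at the transition state. We give our attention to the atom that carries the group: the charge on C5 at the transition state of the methyl member, 0.31 e, is more positive than that at the transition state of the hydrogen member, 0.17 e.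

We follow the path on to the two products. At the end of the step, the reaction energy in electronic energy between the separate, relaxed molecules of the two sides at ωB97M-V/def2-TZVP//B3LYP-D3(BJ)/def2-SVP in the gas phase for the hydrogen member, -35.8 kcal/mol, is lower than that for the methyl member, -32.5 kcal/mol. One more pair of barriers stands beside these: the barrier in electronic energy above the separated molecules at B3LYP-D3(BJ)/def2-SVP in the gas phase for the hydrogen member, -2.8 kcal/mol, is lower than that for the methyl member, -0.7 kcal/mol.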